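`O=C(Cn1c(=O)sc2ccc(Cl)cc21)N1CC[CH:2]([C:6]([NH:3][c:1]2nc3cc(Cl)ccc3o2)=[O:4])[CH2:7]C1`

Begin with the rings, and read the molecule from one end to the other. A benzothiazolone with a chlorine on its benzene ring comes first. Its ring nitrogen carries a methylene, and that methylene leads to a carbonyl whose carbon is bonded to the nitrogen of a piperidine ring. Opposite that nitrogen stands C2, the ring carbon that bears the carbonyl carbon C6. From C6 the chain passes through N3 to C1, the carbon between the oxygen and the nitrogen of a benzoxazole, which also has a chlorine on its benzene ring.

Here is the whole structure: `O=C(Cn1c(=O)sc2ccc(Cl)cc21)N1CC[CH:2]([C:6]([NH:3][c:1]2nc3cc(Cl)ccc3o2)=[O:4])[CH2:7]C1`.

What moves in this molecule? No bond forms or breaks: this is a rotation about the bond from carbon to nitrogen of an N-aryl amide. Look at the two ends of that axis. C6 holds O4 and the piperidine ring through C2, while N3 holds H3 and the benzoxazole through C1. The origin of both geometries and energies is a neural network potential named OrbMol v2. The drawing leaves four questions open for you. Which group faces O4 at each stage? What happens to the axis itself? Does anything else turn? What does the passage cost?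

Take the first question. In the starting form H3 stands on the side of O4, and in the final form C1 does. At the top of the barrier both groups on N3 lean toward O4, one on each face of the carbonyl plane. You can follow this with the angles at the nitrogen end. At the top of the barrier the dihedral angle O4-C6-N3-H3 comes to 61°; it is about 10° in the starting form and about 140° in the final form. The torsion O4-C6-N3-C1 moves from about -175° in the starting form to -81° at the top of the barrier and to about -5° in the final form.

Now look at the axis. At the top of the barrier C6-N3 measures 1.45 Å; it is 1.39 Å in the starting form and 1.39 Å in the final form. Then check the shape at the nitrogen. The total of the bond angles around N3 goes from 360° in the starting form to about 350° at the top of the barrier and to 352° in the final form.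

Does the motion stay on that one bond? The group joined through N3-C1 turns as well, and C6-C2 turns as well on the way. On the piperidine side, follow the ring carbon C7 as seen from O4. The torsion angle O4-C6-C2-C7 is about -120° in the starting form, -143° at the top of the barrier and about -155° in the final form. C6-C2 runs from 1.52 Å through 1.51 Å at the top of the barrier to 1.53 Å. The potential was trained to match ωB97M-V with def2-TZVPD.

What, then, does the passage cost you? Counting starts at the starting form, in gas-phase electronic energy, unless noted. The path begins with a climb of 11.3 kcal/mol in electronic energy to the saddle point. The path was followed from a single initial conformer. With thermal terms included, the figure becomes 10.9 kcal/mol as the free energy of activation at 298 K (low modes after Grimme). The second minimum sits 1.6 kcal/mol above the first in electronic energy. From there, the path to the shared saddle point takes 9.7 kcal/mol in electronic energy for the reverse step. In free energy at 298 K, the end minus the start is 1.4 kcal/mol. One route remains outside this walk. Only one of the two ways over the top was computed.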